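In `C=[C:3](/[N:8]=[C:4](/N)[OH:7])[CH:2](C)C` the carbon C3 carries three things: a terminal methylene group, the nitrogen N8, and the isopropyl carbon C2 with its two methyl groups. N8 is doubly bonded to C4, and C4 bears an amino group and the hydroxyl oxygen O7, which holds H7. The products are `C[CH2:2]C` and `C=[C:3]=[N:8][C:4](N)=[O:7]`.

Which bonds must change to get from one side to the other? H7 leaves oxygen, so O7-H7 breaks, and it ends on the isopropyl carbon, where C2-H7 forms. The link that held the isopropyl group to the rest, C2-C3, breaks, and propane is set free. In the fragment that remains, C4-O7 rises to a double bond, C4-N8 drops to a single bond, and C3-N8 rises to a double bond.

How are these atoms arranged when the changes take place? Going round from H7 through O7, C4, N8, C3 and C2 and back to H7, the reacting atoms form a ring of six atoms at the saddle point.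

How high is the barrier of this step, and how far does the answer depend on the level that is asked? One convention comes before any energy: the level is B3LYP-D3(BJ)/def2-SVP in the gas phase and the energies are given in electronic energy, unless something else is named; a barrier is counted from the minimum at the reactant end of the path. The saddle point and the minima on both sides were optimised at that level, and the other levels are single points on those structures.

What does each level give for the barrier? As computed, with the saddle point and the minima on both sides kept as optimised at B3LYP-D3(BJ)/def2-SVP, the barrier in electronic energy above the minimum at the reactant end of the path in the gas phase comes to 59.6 kcal/mol at B3LYP-D3(BJ)/def2-SVP, 60.1 kcal/mol at B3LYP/def2-SVP and 64.2 kcal/mol at M06-2X/def2-TZVP.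

What does each level give for the reaction energy? The geometry's own level yields a reaction energy in electronic energy between the minima at the two ends of the path at B3LYP-D3(BJ)/def2-SVP in the gas phase that comes to 16.6 kcal/mol. Leaving out the dispersion term yields a reaction energy in electronic energy between the minima at the two ends of the path at B3LYP/def2-SVP//B3LYP-D3(BJ)/def2-SVP in the gas phase that comes to 14.3 kcal/mol. The third level yields a reaction energy in electronic energy between the minima at the two ends of the path at M06-2X/def2-TZVP//B3LYP-D3(BJ)/def2-SVP in the gas phase that comes to 18.9 kcal/mol.

What is the share of the dispersion term in the barrier? The calculation finds that at B3LYP-D3(BJ)/def2-SVP, in electronic energy, the D3(BJ) dispersion term moves the barrier, counted from the minimum at the reactant end of the path, by 0.5 kcal/mol, which counts as about the same.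

And what is the shift for the third level against the geometry's own? Here going from B3LYP-D3(BJ)/def2-SVP to M06-2X/def2-TZVP//B3LYP-D3(BJ)/def2-SVP, in electronic energy in the gas phase, raises the barrier, counted from the minimum at the reactant end of the path, by 4.6 kcal/mol.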